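The methoxymethyl member: `c1ccc([N-:4][N+:9]#[CH:5])cc1.COC[C:1]#[CH:7]>>COC[c:1]1[n:4](-c2ccccc2)[n:9][cH:5][cH:7]1`

The ethoxy member: `c1ccc([N-:4][N+:9]#[CH:5])cc1.CCO[C:1]#[CH:7]>>CCO[c:1]1[n:4](-c2ccccc2)[n:9][cH:5][cH:7]1`

The pair shown is made of two reactions of a single class: each time, from left to right as drawn, a 1,3-dipolar cycloaddition of a nitrile imine to an alkyne.

The single change between the two structures is the group on C1: the methoxymethyl member has a methoxymethyl group there, the ethoxy member an ethoxy group. On the left-hand side of each reaction stand two molecules. One is the same in both members: a nitrile imine with a phenyl ring on N4, N4 joined to N9, and N9 joined by a triple bond to C5, which carries a hydrogen. N4 bears the negative formal charge and N9 the positive one. The other is a terminal alkyne, C1 triple-bonded to C7, with the hydrogen on C7. On the right-hand side of each stands one molecule, a five-membered ring of C1, N4, N9, C5 and C7, with the phenyl ring on N4. It has two bonds that the left-hand side lacks: C5-C7 and N4-C1. The triple bonds C5-N9 and C7-C1 are gone, those atom pairs staying joined as ring bonds, and the formal charges are gone too. On both sides the changed group sits on C1, an atom whose bonds change. In the ethoxy member its oxygen is bonded directly to C1; in the methoxymethyl member a methylene carbon stands between C1 and the oxygen.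

Only the level changes; the reaction energies stay electronic and in the gas phase; which member has the lower, that is the more negative, reaction energy is said only for differences above 1.0 kcal/mol; either member's reaction energy is a difference between the separate, relaxed molecules of the two sides: right-hand side less left-hand side; the four numbers rest on the structures optimised at B3LYP-D3(BJ)/def2-SVP.

For the reaction energy at B3LYP-D3(BJ)/def2-SVP the calculation returns -111.1 kcal/mol for the methoxymethyl member and -114.6 kcal/mol for the ethoxy member, so that the ethoxy member lies 3.5 kcal/mol lower.

The reaction energies at ωB97M-V/def2-TZVP are -112.1 kcal/mol (the methoxymethyl member) and -117.5 kcal/mol (the ethoxy member); the two differ by 5.4 kcal/mol, with the ethoxy member the lower.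

Subtracting the methoxymethyl member's reaction energy from the ethoxy member's gives the energy of a formal exchange: the ethoxy member's reaction forwards, the methoxymethyl member's backwards.

Putting ωB97M-V/def2-TZVP in place of B3LYP-D3(BJ)/def2-SVP shifts the methoxymethyl member's reaction energy by -1.0 kcal/mol and the ethoxy member's by -2.9 kcal/mol; the difference was -3.5 kcal/mol and becomes -5.4 kcal/mol: a change of 1.9 kcal/mol.

From 199 reactions of this class 190 pairs were formed and counted: signs aside, the median is 2.0 kcal/mol for a reaction energy's shift and 0.4 kcal/mol for a difference's change, and 1.1 kcal/mol bounds the change in eight pairs out of ten; a lower member can be named at B3LYP-D3(BJ)/def2-SVP in 136 pairs: at ωB97M-V/def2-TZVP the same member is lower in 126, the other in none, and the call is too close in 10; the pairs counted for the class include this pair.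

For a pair of the class that was not counted, the difference at B3LYP-D3(BJ)/def2-SVP serves as the estimate at ωB97M-V/def2-TZVP, to within 1.1 kcal/mol eight times out of ten; the lower member stays the lower in 126 of 136 pairs that can be ranked; for a single reaction energy the median shift is 2.0 kcal/mol: at least twice a difference's 0.4 kcal/mol; the accuracy of either level is not what these counts test.

For this pair the rule is off by 1.9 kcal/mol, a miss outside the 1.1 kcal/mol that covers eight pairs in ten; the ranking is the same both times: the ethoxy member lies lower at B3LYP-D3(BJ)/def2-SVP and at ωB97M-V/def2-TZVP.

How often such an estimate holds was counted on some computed cases of the class; for further cases it may hold less often.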